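`C[N:4](C)[C:6](=[O:7])[C:2](N)=[CH2:9]`

Four atoms make up the ring in which the bonds change at the saddle point: N4, C6, C2 and C9. In the reactant `C[N:4](C)[C:6](=[O:7])[C:2](N)=[CH2:9]` the dimethylamino nitrogen N4 is bonded to the carbonyl carbon C6, which in turn is bonded to C2, and C2 bears an amino group and the terminal methylene C9. In the product `C[N:4](C)[CH2:9][C:2](N)=[C:6]=[O:7]` the same nitrogen stands on C9. The drawn structures show what this takes. N4-C9 forms. N4-C6 breaks. C2-C9 drops to a single bond. C6-C2 rises to a double bond, so that C2, C6 and O7 end as a chain of two cumulated double bonds. The dimethylamino group thus moves from one end of a three-carbon unit to the other, all in the same step.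

How high is the barrier for such a shift, and how much energy separates the two minima? A convention comes ahead of any value: energies are given in electronic energy at B3LYP-D3(BJ)/def2-SVP in the gas phase, unless something else is named, and a barrier is counted from the minimum at the reactant end of the path. For the step itself the calculation gives a barrier of 62.2 kcal/mol in electronic energy above the minimum at the reactant end of the path at B3LYP-D3(BJ)/def2-SVP in the gas phase. Between the ends of the path it gives a reaction energy of 34.9 kcal/mol in electronic energy between the minima at the two ends of the path at B3LYP-D3(BJ)/def2-SVP in the gas phase.

What remains open is how these values depend on the level chosen. How does the barrier respond when the dispersion term is left out, and when another functional with another basis set is applied to the same stationary points? As for the dispersion term, at B3LYP-D3(BJ)/def2-SVP, in electronic energy, the D3(BJ) dispersion term moves the barrier, counted from the minimum at the reactant end of the path, by 0.5 kcal/mol, which counts as about the same. Turning to the next functional, going from B3LYP-D3(BJ)/def2-SVP to M06-2X/def2-TZVP//B3LYP-D3(BJ)/def2-SVP, in electronic energy in the gas phase, raises the barrier, counted from the minimum at the reactant end of the path, by 1.8 kcal/mol. For the reaction energy the same level yields a reaction energy of 32.7 kcal/mol in electronic energy between the minima at the two ends of the path at M06-2X/def2-TZVP//B3LYP-D3(BJ)/def2-SVP in the gas phase. For the remaining functional, going from B3LYP-D3(BJ)/def2-SVP to ωB97M-V/def2-TZVP//B3LYP-D3(BJ)/def2-SVP, in electronic energy in the gas phase, moves the barrier, counted from the minimum at the reactant end of the path, by 0.5 kcal/mol, which counts as about the same. Its companion value is a reaction energy of 32.2 kcal/mol in electronic energy between the minima at the two ends of the path at ωB97M-V/def2-TZVP//B3LYP-D3(BJ)/def2-SVP in the gas phase. Set side by side for this one saddle point, with the saddle point and the minima on both sides kept as optimised at B3LYP-D3(BJ)/def2-SVP, the barrier in electronic energy above the minimum at the reactant end of the path in the gas phase comes to 62.6 kcal/mol at B3LYP/def2-SVP, 64.0 kcal/mol at M06-2X/def2-TZVP, 62.7 kcal/mol at ωB97M-V/def2-TZVP and 62.2 kcal/mol at B3LYP-D3(BJ)/def2-SVP.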